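`[CH2:6]=[S+:9][O-:8].COC(=O)[C:2]#[C:1]c1ccccc1`

For the step below, which bonds change between which atoms, and how high is its barrier? The ester group sits on C2 and the phenyl ring on C1, the two carbons of the triple bond, so each alkyne carbon carries one substituent and neither bears a hydrogen. The other molecule is a chain of three atoms: C6 is a methylene end, doubly bonded to S9, and S9 is singly bonded to O8. As drawn, S9 carries a formal positive charge and O8 a formal negative charge. The reaction as drawn is `[CH2:6]=[S+:9][O-:8].COC(=O)[C:2]#[C:1]c1ccccc1>>COC(=O)[C:2]1=[C:1](c2ccccc2)[O:8][S:9][CH2:6]1`. As drawn, from left to right, this step is a 1,3-dipolar cycloaddition of a sulfine (a thiocarbonyl oxide) to an alkyne.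

Two bonds form. C6-C2 joins the methylene end of the chain to the carbon that carries the ester group, and O8-C1 joins the oxygen end to the carbon that carries the phenyl ring. C6-S9 drops to a single bond, and C2-C1 drops to a double bond. S9-O8 is drawn as a single bond on both sides of the arrow. S9, the middle atom of the chain, takes up no new partner. The ester group and the phenyl ring stay on their carbons, and their own bonds are drawn unchanged. At the saddle point the reacting atoms form a ring of five atoms.

The product is a neutral five-membered ring closed by the two new bonds, with the double bond C2-C1 inside it. C1 now bears the phenyl ring and O8, C2 bears the ester group and C6, and the formal charges on S9 and O8 are gone.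

Counted from the separated molecules: electronic energies, gas phase, geometries from B3LYP-D3(BJ)/def2-SVP throughout. The barrier of this step: 19.6 kcal/mol at M06-2X/def2-TZVP; 19.3 kcal/mol at ωB97M-V/def2-TZVP; the move, -0.3 kcal/mol. Of its class 511 steps are computed alike: for them that move has a median of -0.5 kcal/mol, and eight of ten lie between -1.1 kcal/mol and +0.2 kcal/mol: this step lies inside that span. The class's median move, -0.5 kcal/mol, is small: what counts on a next step of this class computed alike is the allowance: the barrier at M06-2X/def2-TZVP with the median added came within 0.7 kcal/mol of the barrier at ωB97M-V/def2-TZVP in eight of ten or more of these steps. Tried on this step: 19.1 kcal/mol expected, 19.3 kcal/mol found at ωB97M-V/def2-TZVP: off by 0.2 kcal/mol, inside the allowance.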